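The bonds at stake carry their atom labels in the reaction as drawn: `C[n:5]1[n:6][n:8][c:4](-c2ccc(-c3cccc(F)c3)cc2)[n:3]1>>C[N-:5][N+:3]#[C:4]c1ccc(-c2cccc(F)c2)cc1.[N:6]#[N:8]`. The step drawn here, read from left to right, is a loss of dinitrogen from a 2,5-disubstituted tetrazole to a nitrile imine. Two bonds break, C4-N8 and N5-N6, and the drawing joins no pair of atoms that stand unbonded in the reactant. Two further bonds, C4-N3 and N6-N8, are ring bonds of the reactant and stay in place with a new drawn order.

The reactant `C[n:5]1[n:6][n:8][c:4](-c2ccc(-c3cccc(F)c3)cc2)[n:3]1` holds a five-membered ring of one carbon and four nitrogen atoms, running C4, N3, N5, N6, N8 and back to C4. N5 bears a methyl group and is bonded to N3 and N6. C4, the one ring carbon, bears a benzene ring; the para position of that benzene ring carries a second phenyl ring, and this phenyl ring has a fluorine atom meta to the link between the two. N3, N6 and N8 carry no substituent. The two bonds that break are those that tie the adjacent pair N6 and N8 to the rest of the ring: C4-N8 at one end, N5-N6 at the other. The methyl group and the two outer rings stand outside the bonds that change.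

The ring is gone in the products. In the open chain `C[N-:5][N+:3]#[C:4]c1ccc(-c2cccc(F)c2)cc1`, C4-N3 is drawn as a triple bond, with C4 still bearing the aryl group. N3 has a positive formal charge and is bonded to N5, which bears the methyl group and a negative formal charge. N6 and N8 leave as `N#N`, joined by a triple bond.

The geometries come from B3LYP-D3(BJ)/def2-SVP; the barriers, electronic energies in the gas phase, count from the reactant at its lowest located minimum. 50.8 kcal/mol at M06-2X/def2-TZVP, 52.0 kcal/mol at ωB97M-V/def2-TZVP: this step's barrier moves by +1.2 kcal/mol between the two. Eight of ten of the 125 steps of its class computed alike show a move between +0.7 kcal/mol and +1.9 kcal/mol, with a median of +1.2 kcal/mol: this step lies inside that span. Add the class's median to a barrier at M06-2X/def2-TZVP: in eight of ten or more of these steps the sum lay within 0.7 kcal/mol of the barrier at ωB97M-V/def2-TZVP; on a next step of the class allow for as much. On this step itself 50.8 kcal/mol with the median added gives 52.0 kcal/mol, 0.0 kcal/mol from the 52.0 kcal/mol at ωB97M-V/def2-TZVP: within that allowance.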